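In `C/[N:2]=[C:9](\c1c(F)c(F)c(F)c(F)c1F)[O:8][C:7](C)=O>>C[N:2]([C:9](c1c(F)c(F)c(F)c(F)c1F)=[O:8])[C:7](C)=O`, C9 bears a pentafluorophenyl ring, N2 a methyl group, and C7 a methyl group and a carbonyl oxygen. The step drawn here, read from left to right, is a Mumm rearrangement. The reactant `C/[N:2]=[C:9](/[O:8][C:7](C)=O)c1c(F)c(F)c(F)c(F)c1F` is built around C9: that carbon is joined by a double bond to N2 and by a single bond to O8, and it holds the ring, whose five remaining positions all carry fluorine. O8 links C9 to the acetyl group, whose carbon is C7. Across the double bond between N2 and C9, the methyl group on N2 and O8 are drawn trans, which places that methyl group cis to the ring. N2 has no bond to C7 in the reactant; the chain that connects them runs from N2 through C9 and O8 to C7. The step has one bond to form and one to break. N2-C7 forms and O8-C7 breaks, so the acetyl group is bonded to nitrogen in place of oxygen. In the same step C9-O8 rises to a double bond and C9-N2 drops to a single bond. The nitrogen and the oxygen stay attached to C9 in reactant and product alike. The ring with its fluorines, the two methyl groups and the carbonyl oxygen on C7 take part in none of these bond changes as drawn. The product `C[C:7](=O)[N:2](C)[C:9](=[O:8])c1c(F)c(F)c(F)c(F)c1F` is an imide: N2 now bears three carbon substituents, namely the methyl group, C7 and C9, and C9 is a carbonyl carbon that holds the ring. Gas phase, electronic energies, barriers from the reactant at its lowest located minimum; the geometries come from B3LYP-D3(BJ)/def2-SVP. At B3LYP-D3(BJ)/def2-SVP this step's barrier is 20.2 kcal/mol, at ωB97M-V/def2-TZVP 22.5 kcal/mol: a move by +2.3 kcal/mol. Among the 52 steps of its class computed alike the median move is +1.9 kcal/mol; between +0.8 kcal/mol and +2.8 kcal/mol lie eight of ten: this step lies inside that span. In eight of ten or more of these steps the class's median, added to the barrier at B3LYP-D3(BJ)/def2-SVP, gave the barrier at ωB97M-V/def2-TZVP to within 1.1 kcal/mol: on a next step of the class computed alike allow for that much. For this step the sum is 22.1 kcal/mol and the barrier at ωB97M-V/def2-TZVP 22.5 kcal/mol: 0.4 kcal/mol apart, within the allowance; taken as it is, the barrier at B3LYP-D3(BJ)/def2-SVP misses that at ωB97M-V/def2-TZVP by 2.3 kcal/mol; this step is itself among the 52 steps counted.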